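Start with the reactant, `[CH3:9][C@@H:6]([O:8][CH:5]=[O:4])c1ccco1`, and read off what surrounds its reacting atoms. C6 bears four different groups: a hydrogen, the methyl carbon C9, the ester oxygen O8, and a furan ring, attached through the ring carbon next to the ring oxygen. That furan ring has five atoms and carries no other substituent. What sits on O8? The formyl carbon C5, which holds a hydrogen and the carbonyl oxygen O4. So this is a formate ester, and its carbonyl oxygen is part of the reacting set of atoms. Here is the step as drawn: `c1coc([C@@H:6]([CH3:9])[O:8][CH:5]=[O:4])c1>>c1coc([CH:6]=[CH2:9])c1.[O:8]=[CH:5][OH:4]`.

As drawn, from left to right, this step is an ester pyrolysis (syn elimination of an acid from a carboxylic or carbonic ester).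

Which bonds change? Take the methyl group: C9 carries three hydrogens, and one of them, H9, is the hydrogen that changes partner. The H9-C9 bond breaks and the H9-O4 bond forms, so this hydrogen passes from carbon to the carbonyl oxygen. The C6-O8 bond breaks too, and that takes the ester oxygen off C6. Three further bonds change their order: C9-C6 rises to a double bond, O8-C5 rises to a double bond, and C5-O4 drops to a single bond. At the saddle point the reacting atoms C6, C9, H9, O4, C5 and O8 form a ring of six atoms. What comes out? Two molecules: `[CH2:9]=[CH:6]c1ccco1`, whose furan ring now bears a vinyl group with C9 as its methylene end, and `[O:8]=[CH:5][OH:4]`, formic acid, in which O8 is the carbonyl oxygen and O4 bears the former H9.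

Gas phase, electronic energies, barriers from the reactant at its lowest located minimum; the geometries come from B3LYP-D3(BJ)/def2-SVP. From B3LYP/def2-SVP to B3LYP-D3(BJ)/def2-SVP this step's barrier goes from 40.1 kcal/mol to 39.9 kcal/mol: by -0.2 kcal/mol. The 151 steps of its class computed alike show -0.2 kcal/mol in the median for that change, eight of ten between -1.1 kcal/mol and +0.7 kcal/mol: this step lies inside that span. The class's median move, -0.2 kcal/mol, is small: what counts on a next step of this class computed alike is the allowance: the barrier at B3LYP/def2-SVP with the median added came within 0.9 kcal/mol of the barrier at B3LYP-D3(BJ)/def2-SVP in eight of ten or more of these steps. On this step itself 40.1 kcal/mol with the median added gives 39.9 kcal/mol, 0.0 kcal/mol from the 39.9 kcal/mol at B3LYP-D3(BJ)/def2-SVP: within that allowance; without the median added the miss is 0.2 kcal/mol; this step is one of the 151 steps counted. With the geometries unchanged, a better level, ωB97M-V/def2-TZVP, gives this step a barrier of 47.2 kcal/mol.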